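`[CH:7]#[N+:6][CH2-:4].C/[N:2]=[CH:1]/CC(F)F>>C[N:2]1[CH2:4][N:6]=[CH:7][C@H:1]1CC(F)F`

`[CH:7]#[N+:6][CH2-:4].C/[N:2]=[CH:1]/CCC#N>>C[N:2]1[CH2:4][N:6]=[CH:7][C@@H:1]1CCC#N`

The pair shown is made of two reactions of a single class: each time, from left to right as drawn, a 1,3-dipolar cycloaddition of a nitrile ylide to an imine.

Same in the difluoromethyl member and the cyanomethyl member: the left-hand side pairs one nitrile ylide with one imine. In the ylide, C7 is triple-bonded to N6, and N6 is bonded to the methylene carbon C4, with a formal plus charge on N6 and a formal minus charge on C4. In the imine, N2 carries a methyl group, and C1 carries a side chain. The right-hand side of each member is a single molecule. That molecule contains a five-membered ring. Going round the ring: N2, C4, N6, C7, C1. For both members, C7-C1 forms and C4-N2 forms. No bond breaks. C1-N2 drops to a single bond, the carbon-nitrogen triple bond of the ylide is drawn as a double bond in the ring, and the formal charges are gone.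

The one change is at the end of the side chain. C1 bears a methylene carbon on each side of each reaction. In the difluoromethyl member, that methylene carries the difluoromethyl group; in the cyanomethyl member, it carries the cyanomethyl group. The changed group stands one methylene away from C1, on no atom whose bonds change and next to none.

Either member's reaction energy is a difference between the separate, relaxed molecules of the two sides: right-hand side less left-hand side; lower means more negative or less positive, and a lower member is named only where the two differ by more than 1.0 kcal/mol; neither the kind of energy nor the level changes: each number is an electronic reaction energy at B3LYP-D3(BJ)/def2-SVP; the four numbers rest on the structures optimised in the gas phase.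

In the gas phase the difluoromethyl member shows a reaction energy of -61.4 kcal/mol, the cyanomethyl member one of -60.3 kcal/mol; the difference comes to 1.1 kcal/mol, and the lower value belongs to the difluoromethyl member.

In a conductor-like polarizable continuum model of acetonitrile, -59.4 kcal/mol is computed as the reaction energy of the difluoromethyl member, -57.8 kcal/mol as that of the cyanomethyl member; the two differ by 1.6 kcal/mol, with the difluoromethyl member the lower.

The cyanomethyl member's reaction energy less the difluoromethyl member's equals the energy of an exchange on paper, in which the cyanomethyl member's reaction runs forwards and the difluoromethyl member's backwards.

The shifts from the gas phase to the conductor-like model of acetonitrile are +2.0 kcal/mol (the difluoromethyl member) and +2.5 kcal/mol (the cyanomethyl member); that takes the difference from +1.1 kcal/mol to +1.6 kcal/mol: a change of 0.5 kcal/mol.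

In this class, where 41 pairs of 41 reactions are counted, one reaction energy shifts by 1.6 kcal/mol and a pair's difference by 0.4 kcal/mol (median sizes); in eight pairs out of ten the difference changes by 0.8 kcal/mol at most; 35 pairs can be ranked in the gas phase, and in the conductor-like model of acetonitrile the ranking is unchanged in 35, reversed in none and lost, as too close, in none; this pair is one of the pairs counted for the class.

If a pair is a new one of this class, the difference in the gas phase serves as the estimate in the conductor-like model of acetonitrile, to within 0.8 kcal/mol eight times out of ten; the lower member stays the lower in 35 of 35 pairs that can be ranked; for a single reaction energy the median shift is 1.6 kcal/mol: at least twice a difference's 0.4 kcal/mol; what is measured is the change of medium, not the error of the continuum model.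

The rule, applied to this pair, misses by 0.5 kcal/mol, within the 0.8 kcal/mol allowed; the ranking is the same both times: the difluoromethyl member lies lower in the gas phase and in the conductor-like model of acetonitrile.

How often such an estimate holds was counted on some computed cases of the class; for further cases it may hold less often.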